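`FC(F)[CH2:8][OH:4].C[C:5](Cc1ccccn1)=[O:7]`

C8 in `FC(F)[CH2:8][OH:4]` carries H8, a second hydrogen, the hydroxyl oxygen O4 and a difluoromethyl group, and O4 carries H4. C5 in `C[C:5](Cc1ccccn1)=[O:7]` carries a methyl group, a methylene group joined to a pyridine ring, and the carbonyl oxygen O7. The step as drawn is `FC(F)[CH2:8][OH:4].C[C:5](Cc1ccccn1)=[O:7]>>FC(F)[CH:8]=[O:4].C[C@@H:5](Cc1ccccn1)[OH:7]`.

As drawn, from left to right, this step is an uncatalysed transfer of two hydrogens from an alcohol to a carbonyl group.

Which bonds have to change? H8-C8 and O4-H4 break, while H8-C5 and H4-O7 form. C8-O4 rises to a double bond, and C5-O7 drops to a single bond.

What would the structures lead one to anticipate? From the structures one would expect a costly step, since with no metal or base the hydride would have to pass between two neutral carbon centres. The forecaster reasoned that the difluoromethyl group would drain electron density from H8-C8 and make the alcohol a poor donor. The ketone carbon was thought to be a modest acceptor. It argued that both ends would add to the barrier. The forecaster judged that the loosening of H8-C8 would run ahead of the making of H8-C5, because the hydride would have to be pushed out of the donor before the ketone carbon could bind it. The forecaster reasoned that a reaction close to thermoneutral or slightly uphill should put the transition state near the middle of the path. It expected a single concerted stage with no intermediate.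

In the calculation, the level is B3LYP-D3(BJ)/def2-SVP in the gas phase, the energies are given in electronic energy and a barrier is counted from the complex of the two partners, unless something else is named. Throughout, bond orders are Wiberg bond orders in the IAO basis and charges are IAO charges.

The atoms to watch are H8 and H4. Once 1% of the stretch of the path in which the bonds change lies behind, the electronic energy at B3LYP-D3(BJ)/def2-SVP in the gas phase has come to 10.4 kcal/mol above the complex of the two partners; H8-C5 measures 1.97 Å (bond order 0.03), H4-O7 measures 1.64 Å (0.11), H8-C8 measures 1.10 Å (0.90), O4-H4 measures 0.98 Å (0.76).

Where does the transition state lie? The transition state lies at 48% of the stretch of the path in which the bonds change. The blind forecast that the transition state would be central holds: early or late is judged here by the bond orders: on average the four forming and breaking bonds have come 53% of their way at the transition state (early under 40%, late over 60%), which makes it central; the place on the way, in per cent of the stretch, is a second measure.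

How high is the transition state? The calculation arrives at a barrier that comes to 40.3 kcal/mol above the complex of the two partners, in electronic energy at ωB97M-V/def2-TZVP//B3LYP-D3(BJ)/def2-SVP in the gas phase. Beside it stands a barrier that comes to 34.4 kcal/mol above the complex of the two partners, in electronic energy at B3LYP-D3(BJ)/def2-SVP in the gas phase. The blind forecast of 45.0 kcal/mol for the barrier in electronic energy above the complex of the two partners at B3LYP-D3(BJ)/def2-SVP in the gas phase proved 10.6 kcal/mol too high.

Do the bonds change together or one after the other? Along the path H4-O7 and H8-C5 change together. H8-C8 and H8-C5 are about equally far along at the transition state, and at the transition state, H4-O7 and O4-H4 are about equally far along. On the sequence at H8, the blind forecast that H8-C8 would change before H8-C5 along the path stays open: the calculation does not settle it.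

How many stages does the path pass through? The forecast that the path would run in one stage holds: the path runs in one stage.

The atoms to look at next are C5 and O7. Once 99% of the stretch of the path in which the bonds change lies behind, the electronic energy at B3LYP-D3(BJ)/def2-SVP in the gas phase has come to 19.8 kcal/mol above the complex of the two partners; H8-C5 measures 1.11 Å (bond order 0.85), H4-O7 measures 0.98 Å (0.80), H8-C8 measures 1.81 Å (0.07), O4-H4 measures 1.79 Å (0.07). From the point at 99% of that stretch the energy has 9.0 kcal/mol yet to fall to the minimum at the product end of the path. The step has a 10.8 kcal/mol reaction energy between the minima at the two ends of the path, in electronic energy at B3LYP-D3(BJ)/def2-SVP in the gas phase. At this level and between these minima, the step is further uphill than the forecaster expected.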